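I read the groups off first, in `COC/[CH:5]=[CH:9]/[CH:2]=[CH2:3].O=C[C:1](Cl)=[CH2:4]>>COC[C@H:5]1[CH:9]=[CH:2][CH2:3][C@@:1](Cl)(C=O)[CH2:4]1`. C5 carries a methoxymethyl group. C3 is a bare methylene end. C1 carries a chlorine and a formyl group, and C4 is a methylene end.

As drawn, from left to right, this step is a Diels-Alder reaction.

Two bonds form: C3-C1 and C5-C4. A six-membered ring closes. C2-C9 rises to a double bond. C1-C4 drops to a single bond, and so do C3-C2 and C9-C5. I am following one transition state: endo, with the formyl C=O s-cis to the C1-C4 double bond.

What would the structures lead one to expect? The forecaster reasoned that the chlorine and the aldehyde on C1 would activate the alkene. It judged the ether on the diene to be a weak donor, so the electronic match should be mild. The forecaster reasoned that two pi bonds would trade for two sigma bonds and that the step would release a lot of energy. It thought the loss of conjugation at the aldehyde would trim that gain a little.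

Now I need a number. Unless something else is named, barriers are counted from the separated molecules and given in electronic energy, in the gas phase, at ωB97M-V/def2-TZVP//B3LYP-D3(BJ)/def2-SVP.

The calculation finds a 14.8 kcal/mol barrier in electronic energy above the separated molecules at ωB97M-V/def2-TZVP//B3LYP-D3(BJ)/def2-SVP in the gas phase. The blind forecast of 19.0 kcal/mol for the barrier in electronic energy above the separated molecules at ωB97M-V/def2-TZVP//B3LYP-D3(BJ)/def2-SVP in the gas phase proved 4.2 kcal/mol too high.

That bare electronic figure is my base, and I change one thing at a time. Zero-point energy comes in next, giving a 16.6 kcal/mol barrier in electronic energy with zero-point energy above the separated molecules at ωB97M-V/def2-TZVP//B3LYP-D3(BJ)/def2-SVP in the gas phase.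

The enthalpy of activation is the difference in enthalpy between the transition state and the starting point. For this step I get a 15.9 kcal/mol barrier in enthalpy above the separated molecules at ωB97M-V/def2-TZVP//B3LYP-D3(BJ)/def2-SVP in the gas phase.

Free energy is the next kind, and here I find a 30.0 kcal/mol barrier in free energy (harmonic, 1 atm) above the separated molecules at ωB97M-V/def2-TZVP//B3LYP-D3(BJ)/def2-SVP in the gas phase. I turn to the low modes and have a 30.7 kcal/mol barrier in free energy (low modes after Grimme, 1 atm) above the separated molecules at ωB97M-V/def2-TZVP//B3LYP-D3(BJ)/def2-SVP in the gas phase.

The standard state is my last switch. With it, the calculation has a 28.1 kcal/mol barrier in free energy (harmonic, 1 M) above the separated molecules at ωB97M-V/def2-TZVP//B3LYP-D3(BJ)/def2-SVP in the gas phase. The same switch, with the low modes after Grimme, yields a 28.8 kcal/mol barrier in free energy (low modes after Grimme, 1 M) above the separated molecules at ωB97M-V/def2-TZVP//B3LYP-D3(BJ)/def2-SVP in the gas phase.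

So far I have counted from one zero. What about the other one? The two partners also form a complex, the minimum at the reactant end of the path. Counting from it, I read a 17.2 kcal/mol barrier in electronic energy above the complex of the two partners at ωB97M-V/def2-TZVP//B3LYP-D3(BJ)/def2-SVP in the gas phase. The same zero in free energy carries a 20.8 kcal/mol barrier in free energy (harmonic, 1 atm) above the complex of the two partners at ωB97M-V/def2-TZVP//B3LYP-D3(BJ)/def2-SVP in the gas phase.

Counted from the complex of the two partners the barrier in electronic energy at B3LYP-D3(BJ)/def2-SVP in the gas phase is 5.4 kcal/mol higher than counted from the separated molecules. Keep basis-set superposition in mind: with a double-zeta basis, partners that sit close use each other's basis functions, so the complex and the saddle point both come out a few kcal/mol too low relative to the separated molecules.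

Where does the step lead?

The path has a reaction energy of -41.3 kcal/mol in electronic energy between the minima at the two ends of the path at ωB97M-V/def2-TZVP//B3LYP-D3(BJ)/def2-SVP in the gas phase.

Its two ends also show a reaction energy of -36.3 kcal/mol in electronic energy between the minima at the two ends of the path at B3LYP-D3(BJ)/def2-SVP in the gas phase.

The two sides have a reaction energy of -48.1 kcal/mol in electronic energy between the separate, relaxed molecules of the two sides at ωB97M-V/def2-TZVP//B3LYP-D3(BJ)/def2-SVP in the gas phase.

As for the overall energy change, the blind forecast of -38.0 kcal/mol for the reaction energy in electronic energy between the separate, relaxed molecules of the two sides at ωB97M-V/def2-TZVP//B3LYP-D3(BJ)/def2-SVP in the gas phase proved 10.1 kcal/mol too high.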